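Both reactants, `C=C[CH2:1][N:9](C)[C:4](N)=O` and `C[N:9]([CH2:1]N)[C:4](N)=O`, carry the same urea unit: N9 bears a methyl group and is joined to the carbonyl carbon C4, which bears an amino group of its own. N9 is also joined to C1, and C1 bears H1. The one change is the group on C1: a vinyl group in the vinyl member, an amino group in the amino member. That group sits directly on a reacting atom. In the same step C1-H1 breaks, N9-C4 breaks, C4-H1 forms and C1-N9 gains double-bond character; the reacting atoms form a ring of four atoms at the transition state.

From the structures, the forecaster expected H1 to travel to C4 with hydride-like character, leaving C1 electron-poor. The forecaster reasoned that whatever supports positive charge at C1 should lower the barrier. An amino group on C1 would do this by lone-pair donation, and it would also loosen C1-H1 in the reactant. A vinyl group should help only through pi conjugation, which the forecaster judged to be weaker. The forecaster expected the product of the amino member to be the better stabilized, and that stabilization should reach the barrier. The forecaster concluded that the amino member would have the lower barrier, and it guessed a size for the gap.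

Barriers are counted from the minimum at the reactant end of the path; unless something else is named they are given in electronic energy, in the gas phase, at ωB97M-V/def2-TZVP//B3LYP-D3(BJ)/def2-SVP. The blind forecast that the amino member would have the lower barrier holds: the barrier in electronic energy above the minimum at the reactant end of the path at ωB97M-V/def2-TZVP//B3LYP-D3(BJ)/def2-SVP in the gas phase for the amino member, 80.6 kcal/mol, is lower than that for the vinyl member, 95.3 kcal/mol. As for the size of the gap, the blind forecast of 5.0 kcal/mol for the gap by which the amino member would lie below the other, both barriers taken in electronic energy above the minimum at the reactant end of the path at ωB97M-V/def2-TZVP//B3LYP-D3(BJ)/def2-SVP in the gas phase, came out 9.7 kcal/mol too small. Stated as a difference, the barrier in electronic energy above the minimum at the reactant end of the path at ωB97M-V/def2-TZVP//B3LYP-D3(BJ)/def2-SVP in the gas phase of the amino member lies 14.7 kcal/mol below that of the vinyl member.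

Turning to the transition states, by bond order is meant the Wiberg bond order in the IAO basis, at B3LYP-D3(BJ)/def2-SVP. The varied group stands on C1. The bonds to ask about are C1-H1 on that atom and N9-C4 beside it. On these two bonds and on the overall change, the two members are about the same in the mean share of their change in bond order that the three forming and breaking bonds have made, the share of its change in bond order that C1-H1 has made, the share of its change in bond order that N9-C4 has made and the synchronicity, all at the transition state. The remaining bond is C4-H1, the one that forms: the share of its change in bond order that C4-H1 has made at the transition state of the vinyl member, 60%, is larger than that at the transition state of the amino member, 54%. Within the vinyl member, C4-H1 is further along than N9-C4 at the transition state of the vinyl member, and at the transition state of the vinyl member, N9-C4 is less advanced than C1-H1. Within the amino member, at the transition state of the amino member, C4-H1 is further along than N9-C4, and C1-H1 is further along than N9-C4 at the transition state of the amino member. As to place along the path, the transition state is central in both members.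

Each step ends in two molecules: formamide, `NC=O`, beside `C=C/C=N\C` in the vinyl member and beside `C/N=C\N` in the amino member. The reaction energy in electronic energy between the minima at the two ends of the path at ωB97M-V/def2-TZVP//B3LYP-D3(BJ)/def2-SVP in the gas phase for the vinyl member, 20.4 kcal/mol, is higher than that for the amino member, 15.0 kcal/mol.

A second pair of barriers can be set beside the first. The vinyl member has a 92.3 kcal/mol barrier in electronic energy above the minimum at the reactant end of the path at B3LYP-D3(BJ)/def2-SVP in the gas phase for the vinyl member. The amino member has a 78.5 kcal/mol barrier in electronic energy above the minimum at the reactant end of the path at B3LYP-D3(BJ)/def2-SVP in the gas phase for the amino member.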